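`C[CH2:9][CH2:4][NH:6][NH2:8]`

Let us draw the ring on the board, the five atoms in which everything happens: H8, N8, N6, C4 and C9. In the reactant `C[CH2:9][CH2:4][NH:6][NH2:8]` they form an open chain. H8 sits on the terminal nitrogen N8, N8 is bonded to N6, N6 to the methylene carbon C4, and C4 to the next methylene carbon C9, which carries the methyl end. Closing the loop means bringing H8 across to C9.

Now we read off the products. One fragment is ethane, `C[CH3:9]`, made of C9, its methyl neighbour and the hydrogen it has picked up. The other is `[H]/[N:8]=[NH+:6]\[CH2-:4]`, three heavy atoms in a row, drawn with a positive formal charge on N6 and a negative one on C4. So the bookkeeping is short. C9-H8 forms. C4-C9 breaks. N8-H8 breaks. In the drawing, N6-N8 rises to a double bond. The whole change is `C[CH2:9][CH2:4][NH:6][NH2:8]>>[H]/[N:8]=[NH+:6]\[CH2-:4].C[CH3:9]`.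

What do we want to know? Where on the way does the transition state lie? How high is it? And do the carbon-carbon cleavage and the hydrogen transfer go hand in hand, or does one of them run in front of the other?

Two conventions go on the side of the board. For everything that has to do with bonding, by bond order is meant the Wiberg bond order in the IAO basis, by charge the IAO charge. For the energies, the level is B3LYP-D3(BJ)/def2-SVP in the gas phase and the energies are given in electronic energy, unless something else is named; a barrier is counted from the minimum at the reactant end of the path.

We walk from the reactant end and stop at a place on the climb where all three bonds can be inspected at once: how long C4-C9 has become, how close H8 has come to C9, and how firmly N8 still holds it. In the calculation, 49% into the stretch of the path in which the bonds change, the electronic energy at B3LYP-D3(BJ)/def2-SVP in the gas phase stands at 62.6 kcal/mol above the minimum at the reactant end of the path; C9-H8 is 1.76 Å long (bond order 0.15), C4-C9 is 2.42 Å long (0.62), N8-H8 is 1.07 Å long (0.78).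

The next thing to ask is where the top is. On that, the transition state lies at 65% of the stretch of the path in which the bonds change, and judged by how far the bond changes have come, the transition state is central. At the summit we compare the two bonds that are being given up, and the computed bond orders say that at the transition state, C4-C9 is further along than N8-H8. As to the overall form of the profile, the path runs in one stage.

Now the height. The path's own summit corresponds to a barrier in electronic energy above the minimum at the reactant end of the path at B3LYP-D3(BJ)/def2-SVP in the gas phase that comes to 69.2 kcal/mol. A single-point energy on the same geometries yields a barrier in electronic energy above the minimum at the reactant end of the path at ωB97M-V/def2-TZVP//B3LYP-D3(BJ)/def2-SVP in the gas phase that comes to 76.4 kcal/mol.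

What remains is the product end. There we look at whether H8 has settled on C9, what is left between C4 and C9, and how distant N8 now is from its former hydrogen; the computed path shows that 99% into the stretch of the path in which the bonds change, the electronic energy at B3LYP-D3(BJ)/def2-SVP in the gas phase stands at 42.4 kcal/mol above the minimum at the reactant end of the path; C9-H8 is 1.10 Å long (bond order 0.89), C4-C9 is 2.70 Å long (0.03), N8-H8 is 1.79 Å long (0.07).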